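Notes to self, so I can reconstruct this one later. The drawn reaction: `Cc1c2c(nnc(n2[c:6]([CH2:9]CC)n1)S)CCC.[O:2][N:7]1C(=O)c2ccccc2C1=O>>Sc1nnc(CCC)c2n1[c:6](nc2C)[CH:9]CC.O=C1c2c(cccc2)C(=O)[N:7]1[OH:2]`. The substrate fuses a five-membered ring to a six-membered ring, and the five-membered ring carries a methyl group. A propyl chain hangs on C6 of that methyl-bearing ring, joined through C9, and H9 is one of the hydrogens on C9. The phthalimide oxyl has its radical oxygen O2 on N7, between the two carbonyl groups. As drawn, C9-H9 breaks and H9-O2 forms.

The drawing shows a hydrogen atom transfer to the phthalimide N-oxyl radical.

The forecaster was given the structures, the changing bonds, the method and the questions, but no number. The forecaster reasoned that the radical left at C9 would be delocalised into the ring much like a benzylic radical. The forecaster thought H9-O2 would be relatively weak for such a bond, because the oxyl should be stabilised. The forecaster concluded that the step should be close to thermoneutral. The forecaster argued that moving hydrogen between carbon and oxygen would need reorganisation at the carbon centre. The forecaster reasoned that loss of the C9-H9 stretching zero-point energy would lower the barrier, and that tightening the partners into a rigid, nearly linear transition state would raise the free energy by a similar or larger amount. A near-thermoneutral transfer should have a central transition state, the forecaster's notes went on. The forecaster reasoned that equal progress would leave C9-H9 slightly longer than H9-O2, since H9-O2 should be intrinsically the shorter bond.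

Now for the calculation. The zero is the partners' complex, in gas-phase free energy (Grimme's treatment of low modes, at 298 K and 1 atm). The coordinates and energies were taken from OrbMol v2, a neural network potential. The potential was built to copy ωB97M-V with def2-TZVPD. Electronic energies were corrected by a small network trained on related steps at the potential's target DFT level.

The height of the step first: the calculation arrives at an activation barrier of 19.2 kcal/mol. The blind guess of 13.0 kcal/mol for the barrier turned out 6.2 kcal/mol too low. The step as a whole comes with an energy change of 1.1 kcal/mol between the path's two minima, the products staying together as one complex. The barrier counts from a single conformer and arrangement of the partners, and a lower one may exist.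

On to the geometry. Around C9 in the substrate, the optimised structures have a C6-C9 distance of 1.50 Å at the reactant end, C6-C9 measuring 1.45 Å at the saddle and C6-C9 measuring 1.37 Å at the product end. At the oxyl's oxygen, the same structures hold N7-O2 measuring 1.25 Å at the path's reactant end, N7-O2 measuring 1.32 Å at the transition state and N7-O2 measuring 1.36 Å at the path's end.

The carbon side of the transfer has C9-H9 at 1.09 Å at the reactant end and C9-H9 measuring 1.29 Å at the saddle. The guess of 1.30 Å for C9-H9 lay 0.01 Å too long. The oxygen side has H9-O2 measuring 0.97 Å at the path's product end and H9-O2 measuring 1.27 Å at the saddle. The forecast of 1.21 Å for H9-O2 proved 0.06 Å too short. Thermal terms were taken from the uncorrected potential.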